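What do the two reactants look like as drawn? The methyl member is `[H]/N=[CH:3]/[NH:6][C:5](=C)[O:2]C`, the hydrogen member `[H]/N=[CH:3]/[NH:6][C:5](=C)[OH:2]`. In each, N6 links the amidine carbon C3 to the vinyl carbon C5, and C5 also bears O2 and a terminal methylene group.

Which bonds change? The whole reaction of the methyl member is `[H]/N=[CH:3]/[NH:6][C:5](=C)[O:2]C>>[H]/N=[CH:3]/[O:2]C.C=[C:5]=[NH:6]`. C3-O2 forms, N6-C3 breaks, and C5-O2 breaks. The four reacting atoms C3, N6, C5 and O2 make up a ring of four at the transition state. Two molecules stand on the product side.

Where does the one change sit? It sits on O2, an atom that gives up one bond and takes on another. O2 carries a methyl group in one member and a hydrogen in the other. Everything else is alike.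

What would one expect from that? The forecaster pictured O2 at the transition state as bridging both carbons and short of electrons. The forecaster reasoned that a methyl group should support such an oxygen by donation, and that it should also make the oxygen a stronger nucleophile toward C3. The forecaster argued that the hydroxyl hydrogen could lean on a nearby nitrogen in the reactant, and that this contact would have to be partly given up. The forecaster concluded that the barrier of the methyl member should lie below the other.

How are the energies counted? Throughout, barriers are counted from the reactant as the data set optimised it on its own; unless something else is named they are given in electronic energy, in the gas phase, at B3LYP-D3/TZVP. The energies are the RGD1 data set's own, at B3LYP-D3/TZVP; the set assigned each saddle point to its reaction with a trained classifier and reports no path followed from any of them at a DFT level; bond orders and charges are ours, at B3LYP-D3(BJ)/def2-SVP on the data set's geometries.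

What does the change do to the barrier? The calculation gives that the barrier in electronic energy at B3LYP-D3/TZVP in the gas phase (above the reactant as the data set optimised it on its own) of the methyl member lies 2.6 kcal/mol below that of the hydrogen member. On which member lies where: the blind forecast that the methyl member would have the lower barrier holds: the barrier in electronic energy at B3LYP-D3/TZVP in the gas phase (above the reactant as the data set optimised it on its own) for the methyl member, 74.0 kcal/mol, is lower than that for the hydrogen member, 76.6 kcal/mol. On the size of the gap: the blind forecast of 3.0 kcal/mol for the gap by which the methyl member would lie below the other, both barriers taken in electronic energy at B3LYP-D3/TZVP in the gas phase (above the reactant as the data set optimised it on its own), came out 0.4 kcal/mol too large, which counts as a hit.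

How is the change in a bond gauged? Here bond orders are Wiberg bond orders in the IAO basis, at B3LYP-D3(BJ)/def2-SVP on the data set's geometries.

What about the bond that O2 gives up? For C5-O2 the calculation finds that the share of its change in bond order that C5-O2 has made at the transition state of the methyl member, 26%, is smaller than that at the transition state of the hydrogen member, 34%.

How does that bond stand against N6-C3 within each member? In one, N6-C3 is further along than C5-O2 at the transition state of the methyl member. In the other, at the transition state of the hydrogen member, N6-C3 is further along than C5-O2.

How long are the changing bonds? The calculation gives lengths of 1.61 Å for C3-O2 and 1.97 Å for N6-C3 and 1.50 Å for C5-O2 at the transition state of the methyl member. It gives lengths of 1.60 Å for C3-O2 and 1.94 Å for N6-C3 and 1.52 Å for C5-O2 at the transition state of the hydrogen member.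

What else can be set side by side? The calculation finds that the two members are about the same in the C3-O2 distance, the C5-O2 distance, the share of its change in bond order that C3-O2 has made and the share of its change in bond order that N6-C3 has made, all at the transition state. On the position of the saddle point: the transition state is central in both members.

And the two product sides? By the calculation, the reaction energy in electronic energy at B3LYP-D3/TZVP in the gas phase (between the molecules of the two sides, each as the data set optimised it on its own) for the hydrogen member, 23.6 kcal/mol, and that for the methyl member, 23.1 kcal/mol, are about the same.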